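What do you see at the reacting atoms of `C/[N:6]=[CH:3]/[C:1](C(=O)C(F)(F)F)=[N+:2]=[N-:5]>>C[n:6]1[cH:3][c:1](C(=O)C(F)(F)F)[n:2][n:5]1`? The step drawn here, read from left to right, is a ring closure of an alpha-diazoimine to a 1,2,3-triazole. Start at the imine end, where N6 carries a methyl group and a double bond to C3. C3 bears one hydrogen and a single bond to C1. Now look at C1, the diazo carbon: it carries a carbonyl group, and the carbonyl carbon in turn holds a trifluoromethyl group. From C1 runs the diazo unit, C1, N2, N5, with double bonds along it. N2 has the formal positive charge and the terminal N5 the formal negative one. You have an open chain of five atoms, N6, C3, C1, N2, N5, with N6 and N5 at its two ends. Which bond has to form? N6-N5, the one new bond of the step, and it closes the chain. What else changes in the drawing? N6-C3 and C1-N2 each drop to a single bond, and C3-C1 rises to a double bond. The product is a five-membered ring of three nitrogens and two carbons, free of formal charges, with N6 now bonded to N5 as well as to its methyl group and C3. Barriers from the reactant at its lowest located minimum, in electronic energy, in the gas phase, on geometries optimised at B3LYP-D3(BJ)/def2-SVP. -0.2 kcal/mol: by so much this step's barrier moves from B3LYP/def2-SVP, 5.9 kcal/mol, to B3LYP-D3(BJ)/def2-SVP, 5.7 kcal/mol. Over 92 steps of the class, computed alike, that change has a median of -0.7 kcal/mol; its middle eight tenths run from -1.1 kcal/mol to 0.0 kcal/mol: this step lies inside that span. What carries over to a next step computed alike is the barrier at B3LYP/def2-SVP plus the class's median, with an allowance of 0.7 kcal/mol, as an estimate of the barrier at B3LYP-D3(BJ)/def2-SVP: for eight of ten or more of the counted steps the allowance was enough. Left as they are, this step's two barriers are 0.2 kcal/mol apart; with the median added the sum reads 5.2 kcal/mol and misses by 0.5 kcal/mol: within the allowance; here the barrier at B3LYP/def2-SVP taken as it is lies nearer than the sum. The 92 steps counted include this step.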